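Notes to self, a comparison of two reactions that differ in one group. Start with the drawing: `C[N@H+:5](CC#N)[BH3-:3].[CH2:9]=[O:7]>>C[N:5](CC#N)[BH2:3].[CH3:9][OH:7]`. The boron-nitrogen partner is `[BH3-:3][N@H+:5](C)CC#N`. N5 carries H5, a methyl group and a cyanomethyl group, and it is bonded to B3, which carries H3 and two other hydrogens. As drawn, N5 has the formal plus charge and B3 the formal minus charge. The carbonyl partner in the hydrogen member is `[CH2:9]=[O:7]`, where C9 carries two hydrogens and is double-bonded to O7. The carbonyl partner in the methyl member is `C[CH:9]=[O:7]`, where one of those hydrogens is replaced by a methyl group. The boron-nitrogen partner is drawn alike in both members. Two bonds break, B3-H3 and H5-N5, and two form, H3-C9 and H5-O7. C9-O7 drops to a single bond. The varied group stands directly on C9, an atom that receives a new bond.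

From these structures the forecaster reasoned that the whole comparison would rest on how the group on C9 affects its willingness to accept a hydride. It expected the hydrogen member to offer the more electrophilic carbonyl. The forecaster argued that a methyl group would push electron density toward C9 and would blunt its electrophilicity. The forecaster thought the hydride would then arrive at a less receptive carbon. The forecaster concluded that the hydrogen member would have the lower barrier, and it guessed a size for the gap.

Unless something else is named, barriers are counted from the separated molecules and given in electronic energy, in the gas phase, at ωB97M-V/def2-TZVP//B3LYP-D3(BJ)/def2-SVP. On the order of the pair, the blind forecast that the hydrogen member would have the lower barrier holds: the barrier in electronic energy above the separated molecules at ωB97M-V/def2-TZVP//B3LYP-D3(BJ)/def2-SVP in the gas phase for the methyl member, 7.9 kcal/mol, is higher than that for the hydrogen member, 5.0 kcal/mol. The blind forecast of 3.0 kcal/mol for the gap by which the hydrogen member would lie below the other, both barriers taken in electronic energy above the separated molecules at ωB97M-V/def2-TZVP//B3LYP-D3(BJ)/def2-SVP in the gas phase, came out 0.1 kcal/mol too large, which counts as a hit. Going from hydrogen to methyl on C9, the barrier in electronic energy above the separated molecules at ωB97M-V/def2-TZVP//B3LYP-D3(BJ)/def2-SVP in the gas phase of the methyl member lies 2.9 kcal/mol above that of the hydrogen member.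

Now the two transition states, bond by bond. The bond orders are of Wiberg's kind, in the IAO basis and the charges are IAO charges, at B3LYP-D3(BJ)/def2-SVP. The transition state is early in both members. The methyl group stands on C9. The next bonds to ask about are H3-C9 and B3-H3, the two that involve H3. At the transition state of the hydrogen member, B3-H3 and H3-C9 are about equally far along, and B3-H3 and H3-C9 are about equally far along at the transition state of the methyl member. Then the two bonds that involve H5: at the transition state of the hydrogen member, H5-N5 and H5-O7 are about equally far along, and at the transition state of the methyl member, H5-O7 and H5-N5 are about equally far along. Setting the H3 transfer beside the H5 transfer, at the transition state of the hydrogen member, H3-C9 is further along than H5-O7, and B3-H3 is further along than H5-N5 at the transition state of the hydrogen member. Across the pair, the two members are about the same in the share of its change in bond order that H5-O7 has made, the share of its change in bond order that H3-C9 has made, the share of its change in bond order that H5-N5 has made, the share of its change in bond order that B3-H3 has made, the charge on H5, the charge on N5, the charge on B3, the charge on H3 and the charge on O7, all at the transition state. On C9 itself, the charge on C9 at the transition state of the methyl member, 0.20 e, is more positive than that at the transition state of the hydrogen member, 0.06 e.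

Where does each step end? The products as drawn are `BN(C)CC#N` in both members, with the alcohol `CO` in the hydrogen member and the alcohol `CCO` in the methyl member. For the two reactions, the reaction energy in electronic energy between the separate, relaxed molecules of the two sides at ωB97M-V/def2-TZVP//B3LYP-D3(BJ)/def2-SVP in the gas phase for the methyl member, -20.7 kcal/mol, is higher than that for the hydrogen member, -26.5 kcal/mol. For comparison, the barrier in electronic energy above the separated molecules at B3LYP-D3(BJ)/def2-SVP in the gas phase for the methyl member, 1.0 kcal/mol, is higher than that for the hydrogen member, -2.1 kcal/mol.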